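Where on its path does the saddle point of this step lie, and how does that place stand among the steps of its class?

At the reactant end of the path, before any bond has started to change, the molecule is a bridged bicycle, and the change ahead of it reads `COC(=O)C[C:2]1=[CH:6][C@@H:7]2O[C@H:5]1[CH:4]=[CH:1]2>>COC(=O)C[c:2]1[cH:6][cH:7]o[cH:5]1.[CH:1]#[CH:4]`.

The step drawn here, read from left to right, is a retro-Diels-Alder loss of an alkyne from a 7-oxanorbornadiene to a furan.

The reactant is best read atom by atom. C5 and C7 are the two bridgeheads. Each carries one hydrogen, and each is bonded to the oxygen that forms the one-atom bridge between them. Two two-carbon bridges join them as well. One runs from C5 through C4 and C1 to C7, with a double bond between C4 and C1, and each of these two carbons bears a hydrogen and nothing else. The other runs from C5 through C2 and C6 to C7, with a double bond between C2 and C6. C6 bears a hydrogen. C2 bears the one substituent of the molecule: a methylene group that links it to the methyl ester. The carbonyl carbon of that ester stands two bonds away from C2, and C2 itself is bonded to bridgehead C5. The six carbons C5, C4, C1, C7, C6 and C2 make up a six-membered ring, and the oxygen bridge divides it into two five-membered rings.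

Now the bonds. C7-C1 breaks and C5-C4 breaks, and both of them link a bridgehead to the bridge that carries no substituent. No bond forms between atoms that were apart in the reactant. C4-C1 rises to a triple bond, and these two carbons leave as the alkyne `C#C`. The five-membered ring of C2, C6, C7, C5 and the oxygen remains as the furan `COC(=O)C[c:2]1[cH:6][cH:7]o[cH:5]1`. Drawn with alternating bonds, that ring shows three changes: C7-C6 rises to a double bond, C2-C5 rises to a double bond, and C6-C2 drops to a single bond. The two carbon-oxygen bonds at C5 and C7 stand on both sides of the arrow, and the side chain with its ester stays on C2, now a ring carbon of the furan.

At B3LYP-D3(BJ)/def2-SVP in the gas phase: electronic energies, counted from the minimum at the reactant end of the path; a bond's progress is the share made of its change in Wiberg bond order between the path's two ends. 36.3 kcal/mol is the barrier, +10.1 kcal/mol the reaction energy. The saddle point in numbers: C7-C1 2.18 Å (bond order 0.39) and C5-C4 2.12 Å (bond order 0.41). At the saddle point the two breaking bonds have come 59% of their way on the mean; its class, 90 steps computed alike, has a median of 60%, with eight of ten from 59% to 62%: this step lies at the lower edge of that span, within a point of its end. Of these steps the half with a reaction energy of +11.2 kcal/mol or under has its saddle points at a median of 60%, the other half at 61%: within a point of each other: in this class the two halves do not part; this step is of the less uphill half. Three classes computed alike, in the order of their median reaction energies, each with that median and with the median of how far the bonds have come at its saddle points: a 1,3-dipolar cycloaddition of a nitrile ylide to an alkyne, 46 steps: -91.5 kcal/mol, 16%; a retro-Diels-Alder loss of an alkene from a bicyclooctadiene to an arene, 43 steps: -10.3 kcal/mol, 50%; this step's class, 90 steps: +11.2 kcal/mol, 60%. On a next step of this step's class allow for 2 points to either side of the class's median: eight of ten or more of its steps lie within that.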